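What stands on or next to the reacting atoms in `Br[C:9]([CH:2]=[CH2:6])=[CH2:3].C/[N:8]=[CH:4]/c1cccc(Cl)c1>>C[N:8]1[CH2:6][CH:2]=[C:9](Br)[CH2:3][C@H:4]1c1cccc(Cl)c1`? C9 carries a bromine and is bonded to both C2 and C3, while C3 and C6 are methylene ends. N8 bears a methyl group, and C4 bears a hydrogen and a chlorophenyl ring. Which bonds have to change? C3-C4 and C6-N8 form. C9-C2 rises to a double bond, while C3-C9, C2-C6 and C4-N8 each drop to a single bond. The drawn product has a ring of six atoms. The step drawn here, read from left to right, is a hetero-Diels-Alder reaction of a diene with a heterodienophile. The transition state in question is endo.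

What would someone holding only these structures say? The forecaster reasoned that the imine would be a poor partner with nothing to lower its empty orbital. The forecaster thought the bromine on C9 would do little to raise the filled orbital of the diene. It concluded that the barrier should stand above that of a typical all-carbon cycloaddition. The forecaster reasoned that trading pi bonds for sigma bonds should release plenty of energy. It expected the weaker new carbon-nitrogen bond, the strong imine double bond and the lost conjugation with the ring to temper that release. It concluded that the release should stay somewhat short of a purely hydrocarbon case.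

Before any figure, what exactly is being counted? Unless something else is named, barriers are counted from the separated molecules and given in electronic energy, in the gas phase, at ωB97M-V/def2-TZVP//B3LYP-D3(BJ)/def2-SVP. How high is the saddle point, then? The calculation gives a 22.6 kcal/mol barrier at ωB97M-V/def2-TZVP//B3LYP-D3(BJ)/def2-SVP in the gas phase, in electronic energy, above the separated molecules. The blind forecast of 27.0 kcal/mol for the barrier in electronic energy above the separated molecules at ωB97M-V/def2-TZVP//B3LYP-D3(BJ)/def2-SVP in the gas phase was 4.4 kcal/mol too high.

What does a bare electronic energy leave out? Zero-point energy is the vibrational energy that a molecule keeps even at absolute zero. With it included, the saddle point stands at a 24.2 kcal/mol barrier at ωB97M-V/def2-TZVP//B3LYP-D3(BJ)/def2-SVP in the gas phase, in electronic energy with zero-point energy, above the separated molecules. Enthalpy is the next kind to ask about, and it brings a 23.5 kcal/mol barrier at ωB97M-V/def2-TZVP//B3LYP-D3(BJ)/def2-SVP in the gas phase, in enthalpy, above the separated molecules. For the gap between those two kinds on the geometry's own level, at B3LYP-D3(BJ)/def2-SVP in the gas phase, enthalpy in place of electronic energy moves the barrier, counted from the separated molecules, by 0.9 kcal/mol: the two values count as about the same.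

And free energy? The harmonic treatment yields a 38.2 kcal/mol barrier at ωB97M-V/def2-TZVP//B3LYP-D3(BJ)/def2-SVP in the gas phase, in free energy (harmonic, 1 atm), above the separated molecules. On the geometry's own level, at B3LYP-D3(BJ)/def2-SVP in the gas phase, free energy (harmonic, 1 atm) in place of electronic energy raises the barrier, counted from the separated molecules, by 15.6 kcal/mol. Does the handling of low modes matter? The treatment after Grimme brings a 39.1 kcal/mol barrier at ωB97M-V/def2-TZVP//B3LYP-D3(BJ)/def2-SVP in the gas phase, in free energy (low modes after Grimme, 1 atm), above the separated molecules. What of the standard state? The harmonic treatment now has a 36.3 kcal/mol barrier at ωB97M-V/def2-TZVP//B3LYP-D3(BJ)/def2-SVP in the gas phase, in free energy (harmonic, 1 M), above the separated molecules. The treatment after Grimme has a 37.2 kcal/mol barrier at ωB97M-V/def2-TZVP//B3LYP-D3(BJ)/def2-SVP in the gas phase, in free energy (low modes after Grimme, 1 M), above the separated molecules.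

Does the figure depend on the method, with the structures left alone? One set of structures, the saddle point and the minima on both sides as optimised at B3LYP-D3(BJ)/def2-SVP, gives a barrier in electronic energy above the separated molecules in the gas phase of 15.2 kcal/mol at B3LYP-D3(BJ)/def2-SVP, 30.6 kcal/mol at B3LYP/6-31G(d), 16.4 kcal/mol at B3LYP-D3(BJ)/6-31G(d), 21.9 kcal/mol at M06-2X/def2-TZVP and 22.6 kcal/mol at ωB97M-V/def2-TZVP. What does each step away from the geometry's own level do? Going from B3LYP-D3(BJ)/def2-SVP to B3LYP/6-31G(d)//B3LYP-D3(BJ)/def2-SVP, in electronic energy in the gas phase, raises the barrier, counted from the separated molecules, by 15.4 kcal/mol. Next, going from B3LYP-D3(BJ)/def2-SVP to B3LYP-D3(BJ)/6-31G(d)//B3LYP-D3(BJ)/def2-SVP, in electronic energy in the gas phase, raises the barrier, counted from the separated molecules, by 1.2 kcal/mol. And going from B3LYP-D3(BJ)/def2-SVP to M06-2X/def2-TZVP//B3LYP-D3(BJ)/def2-SVP, in electronic energy in the gas phase, raises the barrier, counted from the separated molecules, by 6.7 kcal/mol.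

Where does the step lead? The path ends with a -25.0 kcal/mol reaction energy at ωB97M-V/def2-TZVP//B3LYP-D3(BJ)/def2-SVP in the gas phase, in electronic energy, between the minima at the two ends of the path. The geometry's own level shows a -22.5 kcal/mol reaction energy at B3LYP-D3(BJ)/def2-SVP in the gas phase, in electronic energy, between the minima at the two ends of the path. The separated species have a -33.7 kcal/mol reaction energy at ωB97M-V/def2-TZVP//B3LYP-D3(BJ)/def2-SVP in the gas phase, in electronic energy, between the separate, relaxed molecules of the two sides. The overall energy of the step: the blind forecast of -27.0 kcal/mol for the reaction energy in electronic energy between the separate, relaxed molecules of the two sides at ωB97M-V/def2-TZVP//B3LYP-D3(BJ)/def2-SVP in the gas phase was 6.7 kcal/mol too high.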